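The forecaster saw the structures, the bonds that change, the level of theory, the medium and what was asked. It saw no number of the calculation: no energy, no length, no bond order. What lay before it was the reaction as drawn, `Cl/C=[C:9](/[NH2+:4]c1ccc(Cl)cc1)[O-:7].[OH2:3]>>Cl/C=[C:9](/[NH:4]c1ccc(Cl)cc1)[OH:7].[OH2:3]`.

As drawn, from left to right, this step is a proton transfer step of an addition of a nitrogen nucleophile to a heterocumulene (the proton moves in the zwitterion over one relay molecule).

Partner A is `[O-:7]/[C:9](=C\Cl)[NH2+:4]c1ccc(Cl)cc1`, which bears N4, H4, O7 and C9, and partner B is `[OH2:3]`, which bears O3 and H3. N4 carries a positive formal charge and the proton H4, O7 carries a negative formal charge, and both atoms are bonded to C9. A para-chlorophenyl ring stands on N4, and C9 is doubly bonded to a carbon that bears chlorine. H4-O3 and O7-H3 form; H4-N4 and O3-H3 break. O3 thereby takes H4 from N4 and hands H3 to O7, and on the product side both formal charges are gone.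

What should someone holding only these structures make of the step? The forecaster reasoned that the para-chlorophenyl ring would make H4 especially acidic. It argued that O7 should be strongly basic. The forecaster judged that the step should run strongly downhill, since the separated charges would vanish in the product. It concluded that a concerted transfer with so large a driving force should face a low barrier. The forecaster expected an early transition state close to the reactant complex. It expected the acidic H4 to be on its way by then, so that H4-O3 would be moderately long. The forecaster also expected H3 to have barely begun to leave O3, so that O3-H3 would be only slightly stretched.

How long are the two bonds at O3 at the saddle point? For the bond to H4, the optimised structures have H4-O3 at 0.97 Å at the product end of the path and H4-O3 at 1.20 Å at the transition state. The forecast of 1.32 Å for H4-O3 was 0.12 Å too long. For the proton H3 on O3, the path starts with O3-H3 at 0.99 Å at the reactant end of the path and has O3-H3 at 1.11 Å at the transition state. The forecast of 1.06 Å for O3-H3 was 0.05 Å too short, which counts as a hit.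

And the two outer bonds of the relay? At N4 the path starts with H4-N4 at 1.05 Å at the reactant end of the path and has H4-N4 at 1.32 Å at the transition state. At O7 the product end has O7-H3 at 1.00 Å at the product end of the path, and the saddle point has O7-H3 at 1.35 Å at the transition state.

By bond order is meant the Wiberg bond order in the IAO basis, by charge the IAO charge, at B3LYP-D3(BJ)/ma-def2-SVP (with p functions on hydrogen). How far has each of the four bonds come at the transition state? Around H4 the calculation finds an H4-O3 bond order of 0.46 at the transition state and an H4-N4 bond order of 0.42. H4-O3 stands at 49% of its change in bond order, and H4-N4 stands at 47% of its change in bond order. H4-O3 and H4-N4 are about equally far along at the transition state. Around H3 the corresponding values are an O7-H3 bond order of 0.33 at the transition state and an O3-H3 bond order of 0.54. O7-H3 stands at 37% of its change in bond order, and O3-H3 stands at 37% of its change in bond order. At the transition state, O7-H3 and O3-H3 are about equally far along. Along the path the bonds change in one stage, with a synchronicity of 0.92 at the transition state. On average the four forming and breaking bonds stand at 42% of their change in bond order at the transition state. The blind forecast that the transition state would be early does not hold: this is a central transition state.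

What happens to the charges on the two heavy atoms that meet H4? O3 carries a charge of -0.74 e on O3 at the reactant end of the path and then a charge of -0.64 e on O3 at the transition state. N4 carries a charge of -0.23 e on N4 at the reactant end of the path and then a charge of -0.29 e on N4 at the transition state.

Which pairing of frontier orbitals across the two partners lies closer? The gap from the HOMO of partner A to the LUMO of partner B at B3LYP-D3(BJ)/ma-def2-SVP (with p functions on hydrogen), 6.9 eV, is smaller than the gap from the HOMO of partner B to the LUMO of partner A at B3LYP-D3(BJ)/ma-def2-SVP (with p functions on hydrogen), 7.6 eV.

What remains is the energy of the step. Barriers are counted from the complex of the two partners; unless something else is named they are given in electronic energy, in a conductor-like polarizable continuum model of water, at M06-2X/def2-TZVP//B3LYP-D3(BJ)/ma-def2-SVP (with p functions on hydrogen); the geometries were optimised in that medium too. Between the two ends of the step the calculation gives a reaction energy in electronic energy between the minima at the two ends of the path at M06-2X/def2-TZVP//B3LYP-D3(BJ)/ma-def2-SVP (with p functions on hydrogen) in a conductor-like polarizable continuum model of water that comes to -11.8 kcal/mol. The crossing itself comes out with a barrier of 8.1 kcal/mol in electronic energy above the complex of the two partners at M06-2X/def2-TZVP//B3LYP-D3(BJ)/ma-def2-SVP (with p functions on hydrogen) in a conductor-like polarizable continuum model of water. The blind forecast of 4.5 kcal/mol for the barrier in electronic energy above the complex of the two partners at M06-2X/def2-TZVP//B3LYP-D3(BJ)/ma-def2-SVP (with p functions on hydrogen) in a conductor-like polarizable continuum model of water was 3.6 kcal/mol too low.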